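`C[C:1]1=[CH:2][C@@H:4](c2cccnc2)[O:7]1`

I start with the ring. C1 carries a methyl group and a double bond to C2. C2 carries one hydrogen. C4 carries one hydrogen and a pyridine ring. O7 bridges C1 and C4, and that closes a ring of four atoms.

Here is the step as drawn: `C[C:1]1=[CH:2][C@@H:4](c2cccnc2)[O:7]1>>C[C:1](/[CH:2]=[CH:4]/c1cccnc1)=[O:7]`.

As drawn, from left to right, this step is a four-electron ring opening of a 2H-oxete.

Now I go through the bonds. O7-C4 breaks. O7-C1 rises to a double bond. C2-C4 rises to a double bond. C1-C2 drops to a single bond. So the methyl group ends up on a carbonyl carbon, and the pyridine ring ends up on a carbon of the new alkene.

Next, the structures behind the energies. The saddle point and the minima on both sides were optimised at B3LYP-D3(BJ)/def2-SVP in gas phase. Every other level here is a single point on those structures.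

Three questions are open. How high is this saddle point at each level? What does the whole step release at each level? How far does each barrier stand from the one at the level of the optimisation?

Barriers are counted from the reactant at its lowest located minimum; unless something else is named they are given in electronic energy, in the gas phase, at B3LYP-D3(BJ)/def2-SVP. I begin with the level of the optimisation, where the calculation finds a barrier of 18.4 kcal/mol in electronic energy above the reactant at its lowest located minimum at B3LYP-D3(BJ)/def2-SVP in the gas phase. I keep the basis set and take the dispersion term away, and I get a barrier of 18.5 kcal/mol in electronic energy above the reactant at its lowest located minimum at B3LYP/def2-SVP//B3LYP-D3(BJ)/def2-SVP in the gas phase. Now I change both functional and basis set, and I write down a barrier of 22.1 kcal/mol in electronic energy above the reactant at its lowest located minimum at ωB97M-V/def2-TZVP//B3LYP-D3(BJ)/def2-SVP in the gas phase. The last level brings another functional and another basis set, and it yields a barrier of 21.5 kcal/mol in electronic energy above the reactant at its lowest located minimum at ωB97X-D/6-311+G(d,p)//B3LYP-D3(BJ)/def2-SVP in the gas phase.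

Now the two ends of the step, in the same order of levels. I start with a reaction energy in electronic energy between the separate, relaxed molecules of the two sides at B3LYP-D3(BJ)/def2-SVP in the gas phase that comes to -31.4 kcal/mol. Next I note a reaction energy in electronic energy between the separate, relaxed molecules of the two sides at B3LYP/def2-SVP//B3LYP-D3(BJ)/def2-SVP in the gas phase that comes to -31.4 kcal/mol. The third entry is a reaction energy in electronic energy between the separate, relaxed molecules of the two sides at ωB97M-V/def2-TZVP//B3LYP-D3(BJ)/def2-SVP in the gas phase that comes to -26.4 kcal/mol. The list closes with a reaction energy in electronic energy between the separate, relaxed molecules of the two sides at ωB97X-D/6-311+G(d,p)//B3LYP-D3(BJ)/def2-SVP in the gas phase that comes to -28.0 kcal/mol.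

That leaves the shifts of the barrier, one at a time. I take the dispersion term to begin with. At B3LYP-D3(BJ)/def2-SVP, in electronic energy, the D3(BJ) dispersion term moves the barrier, counted from the reactant at its lowest located minimum, by 0.1 kcal/mol, which counts as about the same. Then I go to the third level on my list. In electronic energy in the gas phase, the change from B3LYP-D3(BJ)/def2-SVP to ωB97M-V/def2-TZVP//B3LYP-D3(BJ)/def2-SVP raises the barrier, counted from the reactant at its lowest located minimum, by 3.7 kcal/mol. One level remains. In electronic energy in the gas phase, the change from B3LYP-D3(BJ)/def2-SVP to ωB97X-D/6-311+G(d,p)//B3LYP-D3(BJ)/def2-SVP raises the barrier, counted from the reactant at its lowest located minimum, by 3.1 kcal/mol.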